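The phenyl member is `CC(=O)[CH2:3][C@H:4](c1ccccc1)[O:6][CH:5]=[O:7]>>CC(=O)/[CH:3]=[CH:4]/c1ccccc1.[O:6]=[CH:5][OH:7]`, and the trifluoromethyl member is `CC(=O)[CH2:3][C@H:4](C(F)(F)F)[O:6][CH:5]=[O:7]>>CC(=O)/[CH:3]=[CH:4]/C(F)(F)F.[O:6]=[CH:5][OH:7]`. Taken from left to right as drawn, each of the two reactions is an ester pyrolysis (syn elimination of an acid from a carboxylic or carbonic ester).

A single group separates the two members: C4 carries a phenyl ring in the phenyl member and a trifluoromethyl group in the trifluoromethyl member. On the left-hand side of each reaction stands one molecule, a formate ester. Its chain runs from a methyl ketone through the methylene carbon C3 to C4, and C4 bears, besides the changed group and one hydrogen, the ester oxygen O6. O6 is singly bonded to the formyl carbon C5, which carries the carbonyl oxygen O7. On the right-hand side stand two molecules: an enone, with the ketone carbonyl attached to C3 and the changed group attached to C4, and formic acid, built from C5, O6, O7 and H3. In both reactions, H3-O7 forms, while H3-C3 and C4-O6 break. C3-C4 rises to a double bond, O6-C5 rises to a double bond, and C5-O7 drops to a single bond, so O6 is the carbonyl oxygen of the acid and O7 its hydroxyl oxygen. The changed group stands directly on C4 on both sides: on the left-hand side on an atom of the C4-O6 bond, on the right-hand side on one end of the C3-C4 double bond.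

The four reaction energies are electronic energies, computed at B3LYP-D3(BJ)/def2-SVP; the four numbers rest on the structures optimised in the gas phase; reaction energies are ranked with their signs, the more negative being the lower, and not ranked at 1.0 kcal/mol or less apart; right-hand side less left-hand side, taken between the separate, relaxed molecules of the two sides: that is either member's reaction energy. The phenyl member's reaction energy in the gas phase amounts to 13.5 kcal/mol, the trifluoromethyl member's to 19.7 kcal/mol: the phenyl member is lower in reaction energy by 6.2 kcal/mol. The phenyl member has a reaction energy of 9.7 kcal/mol in a conductor-like polarizable continuum model of acetonitrile, the trifluoromethyl member one of 17.3 kcal/mol, so that the phenyl member lies 7.6 kcal/mol lower. The difference, the trifluoromethyl member's reaction energy less the phenyl member's, is itself a reaction energy: that of a formal exchange, the trifluoromethyl member's reaction run forwards and the phenyl member's run backwards. The phenyl member's reaction energy shifts by -3.8 kcal/mol between the gas phase and the conductor-like model of acetonitrile; the trifluoromethyl member's shifts by -2.4 kcal/mol; the difference was +6.2 kcal/mol and becomes +7.6 kcal/mol: a change of 1.4 kcal/mol. For 204 counted pairs from 220 reactions of the class, 0.4 kcal/mol is the median size of a difference's change, 2.9 kcal/mol that of a reaction energy's shift; in eight pairs out of ten the change is 0.7 kcal/mol or less; of 128 pairs with a lower member in the gas phase, that member is still the lower in the conductor-like model of acetonitrile in 115, the other one in none, and the call is too close in 13; this pair is one of the pairs counted for the class. For one more pair from the class, the difference in the conductor-like model of acetonitrile can be put equal to the one in the gas phase, a rule that is off by 0.7 kcal/mol or less eight times out of ten; the lower member stays the lower in 115 of 128 pairs that can be ranked; a difference changes by 0.4 kcal/mol in the median, a reaction energy on its own shifts by 2.9 kcal/mol: at least twice as much; what is measured is the change of medium, not the error of the continuum model. This pair: a change of 1.4 kcal/mol in the difference, outside the 0.7 kcal/mol that covers eight pairs in ten; in the gas phase as in the conductor-like model of acetonitrile, the lower reaction energy belongs to the phenyl member.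

How often such an estimate holds was counted on some computed cases of the class; for further cases it may hold less often.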